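`C[C@@H]1C[CH2:9][C@@H:4]1[O:3][CH3:7]`

Four bonds have to be accounted for. C7-H7 breaks, C9-H7 forms, C4-C9 breaks, and O3-C4 rises to a double bond. The whole change reads `C[C@@H]1C[CH2:9][C@@H:4]1[O:3][CH3:7]>>C[C@H](C[CH3:9])[CH:4]=[O+:3][CH2-:7]`.

What do the drawn structures say? In `[CH3:7][O:3][C@H:4]1[CH2:9]C[C@H]1C` a methoxy group stands on C4 of a four-membered carbon ring, and C9 is the ring neighbour of C4. H7 is one of the hydrogens on the methoxy carbon C7. In `[CH2-:7][O+:3]=[CH:4][C@H](C)C[CH3:9]` the carbon ring is open, C9 has become the end of an ethyl group, O3 carries a formal positive charge and C7 a formal negative one. At the saddle point the reacting atoms H7, C7, O3, C4 and C9 form a ring of five atoms.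

Where were the structures found? The saddle point and the minima on both sides of it were optimised at B3LYP-D3(BJ)/def2-SVP in the gas phase; every other level is a single point on those geometries.

A sceptic then has questions. How high is the barrier at the level of the geometries? What do the other levels give for the same step? What is the share of the dispersion term? Before any number the convention must be fixed: energies are given in electronic energy at B3LYP-D3(BJ)/def2-SVP in the gas phase, unless something else is named, and a barrier is counted from the minimum at the reactant end of the path.

For the height, the calculation gives this: with the saddle point and the minima on both sides kept as optimised at B3LYP-D3(BJ)/def2-SVP, the barrier in electronic energy above the minimum at the reactant end of the path in the gas phase comes to 81.2 kcal/mol at B3LYP/def2-SVP, 86.6 kcal/mol at M06-2X/def2-TZVP, 86.5 kcal/mol at ωB97M-V/def2-TZVP and 79.9 kcal/mol at B3LYP-D3(BJ)/def2-SVP.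

What separates the two ends of the path? At the level of the geometries the calculation gives a reaction energy of 44.5 kcal/mol in electronic energy between the minima at the two ends of the path at B3LYP-D3(BJ)/def2-SVP in the gas phase. The dispersion-free variant yields a reaction energy of 44.4 kcal/mol in electronic energy between the minima at the two ends of the path at B3LYP/def2-SVP//B3LYP-D3(BJ)/def2-SVP in the gas phase. Next stands a reaction energy of 52.9 kcal/mol in electronic energy between the minima at the two ends of the path at M06-2X/def2-TZVP//B3LYP-D3(BJ)/def2-SVP in the gas phase. The remaining level returns a reaction energy of 55.1 kcal/mol in electronic energy between the minima at the two ends of the path at ωB97M-V/def2-TZVP//B3LYP-D3(BJ)/def2-SVP in the gas phase.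

Now the shifts of the barrier, in the same order of levels. According to the calculation, at B3LYP-D3(BJ)/def2-SVP, in electronic energy, the D3(BJ) dispersion term lowers the barrier, counted from the minimum at the reactant end of the path, by 1.2 kcal/mol. By the same calculation, going from B3LYP-D3(BJ)/def2-SVP to M06-2X/def2-TZVP//B3LYP-D3(BJ)/def2-SVP, in electronic energy in the gas phase, raises the barrier, counted from the minimum at the reactant end of the path, by 6.7 kcal/mol. Finally, going from B3LYP-D3(BJ)/def2-SVP to ωB97M-V/def2-TZVP//B3LYP-D3(BJ)/def2-SVP, in electronic energy in the gas phase, raises the barrier, counted from the minimum at the reactant end of the path, by 6.5 kcal/mol.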